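What could the forecaster see? Only the drawn structures, the bonds that change, and the question. No energy, no length, no frequency. I start from the same place.

The reactant is `C/[CH:6]=[CH:1]\[C:7](=[O:5])[NH:3]C`. The product is `C[CH:6]([CH:1]=[C:7]=[O:5])[NH:3]C`. I read the labels. N3 sits on C7, and C7 carries O5. C7 is joined to C1, and C1 to C6. C6 bears a methyl group, and N3 bears another. N3-C7 breaks. N3-C6 forms. In the drawing C1-C6 drops to a single bond, and C7-C1 rises to a double bond. The nitrogen moves from one end of a three-carbon chain to the other. N3, C7, C1 and C6 close a ring of four atoms at the transition state.

Now the forecast, step by step. The forecaster reasoned that a shift of this kind across three carbons should be electronically disfavoured. It thought the nitrogen lone pair could do much of the bonding to C6, and that this would ease the cost somewhat. The forecaster argued that the old nitrogen-carbon bond would be strong, backed by conjugation in the amide. It reasoned that turning a conjugated amide into a ketene and a separate amine should cost energy, so it expected a high barrier. The forecaster pictured the breaking bond as stretched until the amide conjugation would be gone. It expected the forming bond to be still fairly long. The transition state would be central.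

I go to the geometry now. The old bond comes up for inspection. The calculation gives an N3-C7 distance of 1.37 Å at the reactant end of the path, and then an N3-C7 distance of 1.55 Å at the transition state. On that length: the forecast of 1.90 Å for N3-C7 was 0.35 Å too long. Then the new bond. The calculation gives an N3-C6 distance of 1.97 Å, against an N3-C6 distance of 1.46 Å at the product end of the path. On that length: the blind forecast of 2.05 Å for N3-C6 at the transition state was 0.08 Å too long, which counts as a hit.

What moves at the saddle point? The calculation finds a single imaginary frequency of 579i cm-1. Within that mode, of the stretching of the two forming and breaking bonds in the imaginary mode, N3-C6 makes up 94%.

How far have the bonds come? I need a convention for that: bond orders are Wiberg bond orders in the IAO basis and charges are IAO charges, at B3LYP-D3(BJ)/def2-SVP. By that measure, N3-C6 has covered 51% of the way to its product bond order at the transition state. For the other bond, N3-C7 has covered 31% of the way to its product bond order. The calculation also gives an average: on average the two forming and breaking bonds stand at 41% of their change in bond order. The carbon chain shows a bond order of 1.29 for C1-C6 and a bond order of 1.33 for C7-C1. On the position of the saddle point: the blind forecast that the transition state would be central holds: the saddle point is central.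

The energies remain. One convention again: what follows is electronic energy at ωB97M-V/def2-TZVP on geometries from B3LYP-D3(BJ)/def2-SVP in the gas phase wherever nothing else is named, with each barrier counted from the minimum at the reactant end of the path. For the step as a whole the calculation gives a reaction energy of 22.4 kcal/mol in electronic energy between the minima at the two ends of the path at ωB97M-V/def2-TZVP//B3LYP-D3(BJ)/def2-SVP in the gas phase. I check two other levels for the climb. One gives a barrier in electronic energy above the minimum at the reactant end of the path at B3LYP-D3(BJ)/def2-SVP in the gas phase that comes to 58.1 kcal/mol. Another gives a barrier in electronic energy above the minimum at the reactant end of the path at M06-2X/def2-TZVP//B3LYP-D3(BJ)/def2-SVP in the gas phase that comes to 60.1 kcal/mol. The one that counts here is a barrier in electronic energy above the minimum at the reactant end of the path at ωB97M-V/def2-TZVP//B3LYP-D3(BJ)/def2-SVP in the gas phase that comes to 58.5 kcal/mol. On the barrier: the blind forecast of 52.0 kcal/mol for the barrier in electronic energy above the minimum at the reactant end of the path at ωB97M-V/def2-TZVP//B3LYP-D3(BJ)/def2-SVP in the gas phase was 6.5 kcal/mol too low.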